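Look first at the two molecules on the board: `[CH:9]#[C:2]C[C@@H]1[C@@H]([C@H]([C@H](O)CN1)O)OCc1ccccc1.c1(ccc(cc1)OC)[N:8]=[N+:4]=[N-:6]>>COc1ccc(-[n:8]2[n:4][n:6][cH:9][c:2]2C[C@H]2NC[C@@H](O)[C@@H]([C@H]2OCc2ccccc2)O)cc1`. On the left you have the substrate, a six-membered ring with one nitrogen, two hydroxyl groups and a benzyloxy group. A methylene group joins that ring to C2, the inner carbon of the alkyne. C9 is the terminal alkyne carbon and bears a hydrogen. Beside it stands the anisyl azide. N8 sits on the methoxy-substituted aryl ring, N4 is the central azide nitrogen, and N6 is the terminal one. What is new on the right? Two bonds form: C9-N6 and C2-N8. The product holds a triazole ring, with N8 carrying the aryl group and C2 carrying the methylene arm.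

This is a cycloaddition of an azide to a terminal alkyne that gives the 1,5-triazole.

What can you reason from the drawings? The forecaster was shown the structures, the bonds that change, the method and what was asked, and no number. The forecaster reasoned that the azide would have to bend strongly and the alkyne would have to bend away from linearity before much bonding would be repaid. It judged that the methoxy group would make the azide only slightly richer in electrons. It expected little electronic help from an alkyne without an acceptor. The forecaster thought that weak contacts between the aryl azide and the substrate would add some cost to the barrier.

What about the two forming bonds? The forecaster argued that the substituted carbon C2 and the ring-bearing N8 would slow their approach. It expected C9-N6, at the terminal carbon, to be slightly shorter than C2-N8 at the saddle.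

Now to the calculation. The neural network potential OrbMol v2 gave both energies and geometries. The potential mimics ωB97M-V/def2-TZVPD. Energies and geometries both carry a correction from a small network trained on like steps at the potential's target DFT level. The scale is gas-phase electronic energy, from the partners' complex.

How high is the step? The calculation returns a 23.6 kcal/mol barrier, and the blind guess of 24.0 kcal/mol for the barrier was 0.4 kcal/mol too high. For the whole step you get an energy change of -66.9 kcal/mol, between the path's two minima. Only one starting conformer and arrangement of the partners was followed.

Next, the bonds. GFN2-xTB supplied the Wiberg bond orders and the charges. The two forming bonds show a bond order of 0.29 for C9-N6 in the transition state and a bond order of 0.21 for C2-N8. The alkyne and the azide appear with a bond order of 2.58 for C9-C2, a bond order of 1.44 for N8-N4 and a bond order of 2.06 for N4-N6.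

Put the product beside that picture, where you find C9-N6 at 1.36 Å at the path's end and a C2-N8 distance of 1.36 Å at the end of the path.

Now the distances at the saddle point. For the bond at the terminal carbon, the optimised structure has a C9-N6 distance of 2.10 Å at the saddle point, and the forecast of 2.13 Å for C9-N6 ended up 0.03 Å too long. For C2-N8, the saddle point shows C2-N8 at 2.19 Å at the saddle, and the forecast of 2.22 Å for C2-N8 turned out 0.03 Å too long.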